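What is the barrier of the step `CC(C)(C)C[C@@:8]1([N:7](C)C)[N:2]=[N:4]1>>CC(C)(C)C[C:8][N:7](C)C.[N:2]#[N:4]`, given that one saddle point can be quoted as several numbers?

Two bonds break, C8-N2 and C8-N4, and both belong to the three-membered ring of C8, N2 and N4. No bond is drawn as forming. N2-N4 is drawn double in the ring and triple in the departing dinitrogen. C8 keeps its dimethylamino group, bonded through N7, and its carbon chain ending in a tert-butyl group. As drawn, from left to right, this step is a loss of dinitrogen from a diazirine to a carbene.

How high is the saddle point between the ring and the two products? Which kind of energy does that height belong to, and from which point is it counted? What follows is electronic energy at ωB97M-V/def2-TZVP on geometries from B3LYP-D3(BJ)/def2-SVP in the gas phase wherever nothing else is named, with each barrier counted from the reactant at its lowest located minimum. The climb to the saddle point is a barrier of 18.7 kcal/mol in electronic energy above the reactant at its lowest located minimum at ωB97M-V/def2-TZVP//B3LYP-D3(BJ)/def2-SVP in the gas phase.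

The bare electronic energy opens a series of kinds of energy. Zero-point energy comes in next, and the calculation arrives at a barrier of 16.9 kcal/mol in electronic energy with zero-point energy above the reactant at its lowest located minimum at ωB97M-V/def2-TZVP//B3LYP-D3(BJ)/def2-SVP in the gas phase. The enthalpy of activation is the difference in enthalpy between the saddle point and the reactant, the heat taken up at constant pressure in reaching the saddle point. For the enthalpy, the step has a barrier of 17.2 kcal/mol in enthalpy above the reactant at its lowest located minimum at ωB97M-V/def2-TZVP//B3LYP-D3(BJ)/def2-SVP in the gas phase. In free energy, the computed step has a barrier of 17.0 kcal/mol in free energy (harmonic, 1 atm) above the reactant at its lowest located minimum at ωB97M-V/def2-TZVP//B3LYP-D3(BJ)/def2-SVP in the gas phase.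

What happens when the low modes receive their own treatment? The treatment after Grimme brings a barrier of 16.7 kcal/mol in free energy (low modes after Grimme, 1 atm) above the reactant at its lowest located minimum at ωB97M-V/def2-TZVP//B3LYP-D3(BJ)/def2-SVP in the gas phase. Going from electronic energy to free energy (low modes after Grimme, 1 atm) at B3LYP-D3(BJ)/def2-SVP in the gas phase lowers the barrier, counted from the reactant at its lowest located minimum, by 2.0 kcal/mol. What does the standard state do to these two numbers? The other standard state gives a barrier of 17.0 kcal/mol in free energy (harmonic, 1 M) above the reactant at its lowest located minimum at ωB97M-V/def2-TZVP//B3LYP-D3(BJ)/def2-SVP in the gas phase and a barrier of 16.7 kcal/mol in free energy (low modes after Grimme, 1 M) above the reactant at its lowest located minimum at ωB97M-V/def2-TZVP//B3LYP-D3(BJ)/def2-SVP in the gas phase.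

From where, then, is the count made? Every barrier so far starts from the reactant at its lowest located minimum. The minimum at the reactant end of the path is a starting point of its own. Counted from there, the step has a barrier of 18.7 kcal/mol in electronic energy above the minimum at the reactant end of the path at ωB97M-V/def2-TZVP//B3LYP-D3(BJ)/def2-SVP in the gas phase.

Where does the step lead? The path has a reaction energy in electronic energy between the minima at the two ends of the path at B3LYP-D3(BJ)/def2-SVP in the gas phase that comes to -18.7 kcal/mol. The step has a reaction energy in electronic energy between the minima at the two ends of the path at ωB97M-V/def2-TZVP//B3LYP-D3(BJ)/def2-SVP in the gas phase that comes to -24.2 kcal/mol.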